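`C[Si](C)(C)O[C:6]1=[CH:1][CH2:4][S:8][CH:2]=[CH:9]1`

A: The reactant is a six-membered ring. Sulfur S8 sits between C4, a saturated methylene carbon, and C2, which carries a double bond to C9. The trimethylsilyloxy group stands on C6, and C6 is joined to C1, the neighbour of C4. The reaction as drawn is `C[Si](C)(C)O[C:6]1=[CH:1][CH2:4][S:8][CH:2]=[CH:9]1>>C[Si](C)(C)O/[C:6]([CH:1]=[CH2:4])=[CH:9]/[CH:2]=[S:8]`.

B: What changes in the bonds?

A: S8-C4 breaks. S8-C2 rises to a double bond, and so do C4-C1 and C6-C9. C1-C6 and C9-C2 each drop to a single bond.

A: The step drawn here, read from left to right, is a six-electron ring opening of a 2H-thiopyran, in which the bond from sulfur to the saturated ring carbon breaks, to an open-chain thiocarbonyl compound with a cis middle double bond.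

B: How high is the barrier, and which number do we call the barrier?

A: Take the convention: energies are given in electronic energy at ωB97M-V/def2-TZVP//B3LYP-D3(BJ)/def2-SVP in the gas phase, unless something else is named, and a barrier is counted from the reactant at its lowest located minimum. On that count the step has a 27.2 kcal/mol barrier in electronic energy above the reactant at its lowest located minimum at ωB97M-V/def2-TZVP//B3LYP-D3(BJ)/def2-SVP in the gas phase.

B: What happens as we go through the kinds of energy?

A: With zero-point energy, the step has a 26.1 kcal/mol barrier in electronic energy with zero-point energy above the reactant at its lowest located minimum at ωB97M-V/def2-TZVP//B3LYP-D3(BJ)/def2-SVP in the gas phase. Enthalpy gives a 26.0 kcal/mol barrier in enthalpy above the reactant at its lowest located minimum at ωB97M-V/def2-TZVP//B3LYP-D3(BJ)/def2-SVP in the gas phase. The harmonic free energy gives a 26.5 kcal/mol barrier in free energy (harmonic, 1 atm) above the reactant at its lowest located minimum at ωB97M-V/def2-TZVP//B3LYP-D3(BJ)/def2-SVP in the gas phase.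

B: And the soft vibrations?

A: In the treatment after Grimme, each vibration's entropy lies between that of a harmonic oscillator and that of a free rotor, the softer the vibration the closer to the rotor, while zero-point energy and enthalpy stay harmonic. That free energy gives a 26.3 kcal/mol barrier in free energy (low modes after Grimme, 1 atm) above the reactant at its lowest located minimum at ωB97M-V/def2-TZVP//B3LYP-D3(BJ)/def2-SVP in the gas phase.

B: What does the standard state do?

A: The harmonic treatment gives a 26.5 kcal/mol barrier in free energy (harmonic, 1 M) above the reactant at its lowest located minimum at ωB97M-V/def2-TZVP//B3LYP-D3(BJ)/def2-SVP in the gas phase. The treatment after Grimme gives a 26.3 kcal/mol barrier in free energy (low modes after Grimme, 1 M) above the reactant at its lowest located minimum at ωB97M-V/def2-TZVP//B3LYP-D3(BJ)/def2-SVP in the gas phase.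

B: From where else can the count start?

A: The minimum at the reactant end of the path is a starting point of its own. From there the step has a 27.2 kcal/mol barrier in electronic energy above the minimum at the reactant end of the path at ωB97M-V/def2-TZVP//B3LYP-D3(BJ)/def2-SVP in the gas phase.

B: Where does the step lead?

A: The step has a reaction energy of 16.6 kcal/mol in electronic energy between the minima at the two ends of the path at B3LYP-D3(BJ)/def2-SVP in the gas phase. It also has a reaction energy of 23.1 kcal/mol in electronic energy between the minima at the two ends of the path at ωB97M-V/def2-TZVP//B3LYP-D3(BJ)/def2-SVP in the gas phase.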